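Start with the groups in `C1CC[CH:9]=[C:5]([CH:8]=[CH2:1])C1.c1ccc([CH:6]=[S:3])cc1>>c1ccc([C@@H:6]2[C@@H:9]3CCCC[C:5]3=[CH:8][CH2:1][S:3]2)cc1`: a phenyl group sits on C6, and C9 and C5 both belong to a six-membered carbon ring. As drawn, from left to right, this step is a hetero-Diels-Alder reaction of a diene with a thiocarbonyl compound. What are the two molecules on the left? The diene `[CH2:1]=[CH:8][C:5]1=[CH:9]CCCC1` is a cyclohexene with a vinyl group on C5; you read its four-carbon unit as C9, C5, C8 and C1, with C1 as the methylene end. Its partner `[S:3]=[CH:6]c1ccccc1` is thiobenzaldehyde, and its carbon-sulfur double bond joins C6 to S3. And on the right? You find one molecule, `[CH:8]1=[C:5]2CCCC[C@H:9]2[C@@H:6](c2ccccc2)[S:3][CH2:1]1`, a bicycle with a second six-membered ring, this one holding sulfur, that shares the C9-C5 bond with the carbon ring. Which bonds are new? C9-C6 forms between the ring carbon of the diene and the thiocarbonyl carbon. C1-S3 forms between the methylene end and sulfur. Does any pair of bonded atoms come apart? None does: what you see instead are changes of bond order. C9-C5 drops to a single bond, C8-C1 drops to a single bond, and C6-S3 drops to a single bond, while C5-C8 rises to a double bond. On the right, C6 and C9 are drawn with a defined configuration. The geometries, the harmonic frequencies and the energies all come from one level, B3LYP-D3(BJ)/def2-SVP in the gas phase; the class is one in which two molecules become one; a reaction energy here is the product side's energy less the reactant side's, taken between the separate, relaxed molecules of the two sides. The electronic reaction energy of this step, -34.3 kcal/mol, becomes -30.3 kcal/mol with zero-point energy: the correction amounts to +4.0 kcal/mol. Joining two molecules into one turns part of their free motion into vibrations; each vibration holds zero-point energy even at absolute zero, and the product side carries more of that energy: the surplus is the correction. Taking every class together, over 30,156 computed steps in which two molecules become one, none larger than 28 non-hydrogen atoms, the corrections have their median at +4.5 kcal/mol; +3.4 kcal/mol to +5.6 kcal/mol holds four in five; so the rule by the count of molecules reads, for a step of no known class: its electronic reaction energy plus 4.5 kcal/mol, with 1.1 kcal/mol as the margin. That margin comes from the classes counted, most of them cycloadditions, and holds less often outside them. Within the class, over 160 counted steps, the correction has its median at +3.9 kcal/mol; +3.1 kcal/mol to +4.7 kcal/mol holds four of five; the step told here stands inside that range. To estimate the reaction energy with zero-point energy of a further step of this class, add 3.9 kcal/mol to its electronic reaction energy and allow a margin of 0.8 kcal/mol, and at least four in five of the counted corrections lie that near the median; neither margin says how accurate a reaction energy is at this level: each measures the spread of the correction. For this step the count of molecules alone leads to -29.8 kcal/mol, the calculation to -30.3 kcal/mol: a gap of 0.5 kcal/mol, inside the count's margin of 1.1 kcal/mol. The class's rule yields -34.3 kcal/mol plus 3.9 kcal/mol, that is -30.4 kcal/mol, and leaves 0.1 kcal/mol to the computed -30.3 kcal/mol: inside the class's margin of 0.8 kcal/mol; here the class's rule comes nearer.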